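Which bonds form, and which change their order, in the step `C1C[C:2](=[CH2:7])[C:5]1=[CH2:8].CC[C:3](C)=[S:6]>>CC[C@@:3]1(C)[CH2:8][C:5]2=[C:2](CC2)[CH2:7][S:6]1`?

The bonds change in a ring of six atoms: C8, C5, C2, C7, S6 and C3. As drawn, from left to right, this step is a hetero-Diels-Alder reaction of a diene with a thiocarbonyl compound. The diene is a cyclobutane ring with a methylene group on each of two adjacent ring carbons: C7 is the methylene end on C2, and C8 is the methylene end on C5. Each methylene end carries two hydrogens and no substituent, and the diene as drawn has the same constitution whichever end is taken. The thiocarbonyl compound is an open-chain thioketone with S6 doubly bonded to C3; a methyl group and an ethyl group sit on C3. The product is a single bicyclic molecule: a cyclic thioether of six ring atoms fused to a cyclobutene ring, the two rings sharing C5-C2. Two bonds form, both of them new links between the molecules: C8-C3 joins carbon to carbon, and C7-S6 joins carbon to sulfur. C3-S6 drops to a single bond. C8-C5 drops to a single bond, and C2-C7 drops to a single bond as well. C5-C2 rises to a double bond. C3 is a stereocentre in the product, drawn with one configuration.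

Everything here is at B3LYP-D3(BJ)/def2-SVP in the gas phase, the geometries and harmonic frequencies too; the class is one in which two molecules become one; both reaction energies are differences between the separate, relaxed molecules of the two sides, product side less reactant side; for the free energies every species is an ideal gas at 1 atm and 298.15 K; the entropy term is minus the temperature times the change of entropy, product side less reactant side, a plus sign for entropy lost. In electronic energy the reaction energy is -37.5 kcal/mol, in free energy -18.6 kcal/mol: this step's correction comes to +18.9 kcal/mol. By itself the entropy term is +15.7 kcal/mol: of two molecules' translation and rotation only one molecule's is left in the product; what is left of the correction, +3.2 kcal/mol, is zero-point energy and thermal enthalpy. Leaving the class aside and counting all 30,148 computed steps in which two molecules become one, none larger than 28 non-hydrogen atoms, the median correction is +18.1 kcal/mol, four in five from +16.0 kcal/mol to +19.8 kcal/mol; without a class to go by, the rule by the count of molecules gives the estimate: the electronic reaction energy plus 18.1 kcal/mol, with a margin of 2.1 kcal/mol. The margin is too narrow for some kinds of joining, though, whose correction is only about 15 kcal/mol. Counting this class alone, 160 steps give a median correction of +17.9 kcal/mol, four in five between +16.9 kcal/mol and +18.9 kcal/mol; this step's own correction lies at the upper end of that range. The class's own rule puts the reaction energy in free energy of a further step of the class at its electronic reaction energy plus 17.9 kcal/mol, margin 1.0 kcal/mol, that range's farthest reach from its median, which covers at least four in five of the counted steps; neither margin says how accurate a reaction energy is at this level: each measures the spread of the correction. On this step, by the count of molecules alone, -37.5 kcal/mol plus 18.1 kcal/mol gives -19.4 kcal/mol, which lies 0.8 kcal/mol from the computed -18.6 kcal/mol: inside the count's margin of 2.1 kcal/mol. By the class's rule the estimate is -37.5 kcal/mol plus 17.9 kcal/mol, or -19.6 kcal/mol: a gap of 1.0 kcal/mol to the computed -18.6 kcal/mol, inside that rule's margin of 1.0 kcal/mol; on this step the rule by the count of molecules is the closer of the two.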